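`CC(C)(C)[C@H]1C[C@H:9]2[N:8]=[N:7][C@@H:5]1[CH:4]=[N:6]2>>CC(C)(C)[C@H]1C[CH:9]=[N:6][CH:4]=[CH:5]1.[N:7]#[N:8]`

`CC(=O)O[C@H]1C[C@H:9]2[N:8]=[N:7][C@@H:5]1[CH:4]=[N:6]2>>CC(=O)O[C@H]1C[CH:9]=[N:6][CH:4]=[CH:5]1.[N:7]#[N:8]`

Each of the two reactions drawn here, read from left to right, is a retro-Diels-Alder loss of dinitrogen from the bridged adduct of an azine and an alkene or allene.

One change separates the two structures: the tert-butyl group of the tert-butyl member is an acetoxy group in the acetoxy member, attached through its single-bonded oxygen. The rest of the drawing is identical, and what I note now goes for both. The reactant is a bridged bicycle with C5 and C9 as bridgeheads, each carrying one hydrogen. Three bridges of two atoms each join them: N7 and N8, double-bonded to each other; C4 and N6, also double-bonded to each other; and an unlabelled pair of carbons, a methylene and the ring carbon that bears the changed group. Where the group sits: its ring carbon is bonded directly to C5, and the methylene stands between that carbon and C9. The group is therefore next to a reacting atom, on a carbon whose own bonds stay as drawn. Two bonds break, C5-N7 and N8-C9, and none forms between atoms that were unconnected. In the same step, N6-C4 drops to a single bond, C5-C4 rises to a double bond, C9-N6 rises to a double bond, and N7-N8 ends as the triple bond of dinitrogen. The products are dinitrogen and a six-membered ring holding one nitrogen atom, with the changed group still on its carbon.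

The numbers compared are electronic energies at B3LYP-D3(BJ)/def2-SVP; the energies in both media rest on the geometries optimised in the gas phase; which barrier is the lower is said only for gaps over 1.0 kcal/mol; a barrier means, for both members, the height above the reactant at its lowest located minimum.

In the gas phase the calculation gives 9.3 kcal/mol for the tert-butyl member and 6.9 kcal/mol for the acetoxy member; the acetoxy member's is the lower by 2.4 kcal/mol.

In a conductor-like polarizable continuum model of acetonitrile one finds a barrier of 11.2 kcal/mol for the tert-butyl member and of 8.5 kcal/mol for the acetoxy member: the two lie 2.7 kcal/mol apart, and the acetoxy member has the lower barrier.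

Between the gas phase and the conductor-like model of acetonitrile the two barriers move by +1.9 kcal/mol (the tert-butyl member) and +1.6 kcal/mol (the acetoxy member): the gap (the acetoxy member's barrier less the tert-butyl member's) goes from -2.4 kcal/mol to -2.7 kcal/mol and so moves by 0.3 kcal/mol.

Taking the counted pairs of the class together, 416 pairs of 385 reactions, a barrier's move has a median size of 1.7 kcal/mol, a gap's move one of 0.1 kcal/mol, and eight of ten gaps move by no more than 0.3 kcal/mol; of the 71 pairs whose gap is called in the gas phase, the order in the conductor-like model of acetonitrile is the same in 44, the reverse in none and too close to call in 27; this pair is among those counted.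

As for a further pair of this class, the gap in the gas phase stands for the gap in the conductor-like model of acetonitrile, give or take 0.3 kcal/mol in eight cases of ten; a single barrier is another matter: its median move, 1.7 kcal/mol, is at least twice the gap's, 0.1 kcal/mol; these numbers are on the change of medium alone, not on how true the continuum model is.

This pair's gap moves by 0.3 kcal/mol, within the allowance of 0.3 kcal/mol; and the order stands: the lower barrier is the acetoxy member's in the gas phase and in the conductor-like model of acetonitrile.

How often such an estimate holds was counted on some computed cases of the class; for further cases it may hold less often.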